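Start with what sits on the reacting atoms. In `Cl[c:3]1o[cH:9][cH:7][cH:6]1` the five-membered ring holds one oxygen, and the two carbons beside that oxygen are C3 and C9. C3 bears the chlorine, while C9 bears only a hydrogen. In `CC/[CH:4]=[CH:5]/C=O` the double bond runs between C4 and C5. C4 bears the ethyl group, and C5 is bonded to the aldehyde carbon. The product `CC[C@H:4]1[C@@H:9]2O[C@@:3](Cl)([CH:6]=[CH:7]2)[C@@H:5]1C=O` shows where this goes. C3-C5 forms and C9-C4 forms. C3-C6 and C7-C9 each drop to a single bond, C5-C4 drops to a single bond, and C6-C7 rises to a double bond. The ring oxygen stays bonded to C3 and C9 and ends up as a bridge across the new six-membered ring. The chlorine ends up on a bridgehead carbon, next to the carbon that holds the aldehyde group. At the transition state the reacting atoms form a ring of six, in the exo arrangement, with the unsaturated aldehyde s-cis.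

What would this cost? The forecaster reasoned that both new bonds should close in one event. It thought the aldehyde group would make the double bond readier to accept electrons, while the ethyl group would be a weak donor. The forecaster judged that the chlorine would pull and push at once, so that the ring should be about as good a partner as it would be with hydrogen there. The forecaster argued that the ring would have to give up its cyclic stabilisation, so the energy released was expected to be limited and the barrier was expected to be of middling height.

Before any figure, the convention: energies are given in electronic energy at ωB97M-V/def2-TZVP//B3LYP-D3(BJ)/def2-SVP in the gas phase, unless something else is named, and a barrier is counted from the separated molecules. For the climb to the saddle point the calculation finds a 21.8 kcal/mol barrier in electronic energy above the separated molecules at ωB97M-V/def2-TZVP//B3LYP-D3(BJ)/def2-SVP in the gas phase. On that height, the blind forecast of 24.0 kcal/mol for the barrier in electronic energy above the separated molecules at ωB97M-V/def2-TZVP//B3LYP-D3(BJ)/def2-SVP in the gas phase was 2.2 kcal/mol too high. The product side comes out with a reaction energy of -13.4 kcal/mol in electronic energy between the separate, relaxed molecules of the two sides at ωB97M-V/def2-TZVP//B3LYP-D3(BJ)/def2-SVP in the gas phase. The blind forecast of -13.0 kcal/mol for the reaction energy in electronic energy between the separate, relaxed molecules of the two sides at ωB97M-V/def2-TZVP//B3LYP-D3(BJ)/def2-SVP in the gas phase was 0.4 kcal/mol too high, which counts as a hit.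

That one saddle point carries several barrier figures, depending on the method applied to the fixed geometries: keeping the structures of the saddle point and of the minima on both sides as B3LYP-D3(BJ)/def2-SVP gave them, the barrier in electronic energy above the separated molecules in the gas phase is 17.2 kcal/mol at B3LYP-D3(BJ)/def2-SVP, 22.4 kcal/mol at M06-2X/def2-TZVP, 21.7 kcal/mol at ωB97X-D/6-311+G(d,p), 20.1 kcal/mol at ωB97X-D/def2-SVP and 21.8 kcal/mol at ωB97M-V/def2-TZVP. Seen as shifts, set against B3LYP-D3(BJ)/def2-SVP, ωB97X-D/def2-SVP//B3LYP-D3(BJ)/def2-SVP raises the barrier, counted from the separated molecules, by 2.9 kcal/mol, both in electronic energy in the gas phase. With the other basis set for that functional, set against B3LYP-D3(BJ)/def2-SVP, ωB97X-D/6-311+G(d,p)//B3LYP-D3(BJ)/def2-SVP raises the barrier, counted from the separated molecules, by 4.6 kcal/mol, both in electronic energy in the gas phase. Finally among the methods, set against B3LYP-D3(BJ)/def2-SVP, M06-2X/def2-TZVP//B3LYP-D3(BJ)/def2-SVP raises the barrier, counted from the separated molecules, by 5.2 kcal/mol, both in electronic energy in the gas phase.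

The surrounding medium is the remaining choice. For toluene, going from the gas phase to a conductor-like polarizable continuum model of toluene at B3LYP-D3(BJ)/def2-SVP, in electronic energy, moves the barrier, counted from the separated molecules, by 0.4 kcal/mol, which counts as about the same, and going from the gas phase to the SMD (solvation model based on density) continuum model of toluene at B3LYP-D3(BJ)/def2-SVP, in electronic energy, moves the barrier, counted from the separated molecules, by 0.3 kcal/mol, which counts as about the same. For acetonitrile, going from the gas phase to a conductor-like polarizable continuum model of acetonitrile at B3LYP-D3(BJ)/def2-SVP, in electronic energy, moves the barrier, counted from the separated molecules, by 0.9 kcal/mol, which counts as about the same, and going from the gas phase to the SMD (solvation model based on density) continuum model of acetonitrile at B3LYP-D3(BJ)/def2-SVP, in electronic energy, moves the barrier, counted from the separated molecules, by 0.7 kcal/mol, which counts as about the same.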